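`CC(C)(C)C=[C:8]=[O:1].C[C:4](F)=[C:5]=O`

Start with what sits on the ketene carbons as drawn: in one molecule a tert-butyl group stands on the carbon next to C8, and in the other a methyl group and a fluorine stand directly on C4. The reaction as drawn is `CC(C)(C)C=[C:8]=[O:1].C[C:4](F)=[C:5]=O>>CC(C)(C)/C=[C:8]1\[O:1][C:5](=O)[C@@:4]1(C)F`.

As drawn, from left to right, this step is a [2+2] cycloaddition of two ketenes to a 4-alkylidene beta-lactone (the diketene type).

Take the left-hand molecule, `CC(C)(C)C=[C:8]=[O:1]`. Its ketene unit runs from the carbon that carries the tert-butyl group and one hydrogen, through C8, to O1. C8 carries no substituent of its own: it has one double bond to that carbon and another to O1. The right-hand molecule is `C[C:4](F)=[C:5]=O`. Here C4 is the substituted end of the ketene unit, with its methyl group, its fluorine and a double bond to C5. C5 in turn has a double bond to an oxygen of its own, and that oxygen stays a carbonyl oxygen on both sides of the arrow.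

Two bonds form, and each joins one molecule to the other. C4-C8 is a new carbon-carbon bond, and C5-O1 is a new carbon-oxygen bond. C4-C5 drops to a single bond, and C8-O1 drops to a single bond.

The product holds a four-membered ring of three carbons and one oxygen. C8 now bears O1 and C4 in the ring, and its double bond to the tert-butyl-bearing carbon lies outside the ring. C5 is the carbonyl carbon of the lactone. C4 bears four different groups: the methyl group, the fluorine, C5 and C8. The drawing fixes the configuration at C4 and the geometry of the outer double bond.

Both barriers count from the separated molecules, at B3LYP-D3(BJ)/def2-SVP in the gas phase, with geometries and harmonic frequencies of that level; in this class two molecules meet at the saddle point. The energy that vibrations keep at absolute zero, the zero-point energy, differs between starting point and saddle point: that difference is added. In electronic energy 11.1 kcal/mol, with zero-point energy 12.0 kcal/mol: this reaction's correction comes to +0.9 kcal/mol. In the 272 reactions counted for this class the median correction is +1.3 kcal/mol, four in five from +0.8 kcal/mol to +1.9 kcal/mol. What to try on a further reaction of the class: add 1.3 kcal/mol, allow a margin of 0.6 kcal/mol; at least four cases in five stayed inside that. 11.1 kcal/mol plus 1.3 kcal/mol makes 12.4 kcal/mol; computed: 12.0 kcal/mol; the gap, 0.4 kcal/mol, lies inside the margin.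

How often such an estimate holds was counted on some computed cases of the class; for further cases it may hold less often.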